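Bonds to make and break in `C[CH2:9][C:5](O)(O)[C@@H:1](C)[O:6]O>>C[CH2:9][C@@H:1](C)[C:5](O)(O)[O:6]O`: C1-C9 and C5-O6 form, C5-C9 and C1-O6 break. The steps of one class all share one pattern of changing bonds between the same elements; in this step a carbon-carbon bond forms, a carbon-oxygen bond forms, a carbon-carbon bond breaks and a carbon-oxygen bond breaks; the members are steps that start from one molecule, taken from two public data sets and computed anew. In the steps of one class the same bonds change and the same ones share an atom; the members have at most 10 non-hydrogen atoms.

I read the left side as an open chain with no charge and no ring, and all the action sits on two neighbouring carbons, C5 and C1. C5 carries two hydroxyl groups and an ethyl group, attached through its methylene carbon C9, and it has no hydrogen of its own. C1 carries one hydrogen, a methyl group and a hydroperoxy group, attached through O6, and the second oxygen of that group holds the peroxide hydrogen. As drawn this is a swap: the ethyl group and the hydroperoxy group trade places across the two neighbouring carbons. At the saddle point the reacting atoms C1, C5, C9 and O6 form a ring of four atoms. The product is new in two bonds: C1-C9 gives C1 the ethyl group beside its hydrogen and methyl group, and C5-O6 gives C5 the hydroperoxy group beside its two hydroxyl groups.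

Gas phase, electronic energies, barriers from the minimum at the reactant end of the path; the geometries come from B3LYP-D3(BJ)/def2-SVP. This step's barrier is 85.6 kcal/mol at M06-2X/def2-TZVP and 84.5 kcal/mol at ωB97M-V/def2-TZVP: it moves by -1.1 kcal/mol. In its class, 95 steps computed alike, the same change comes to -1.0 kcal/mol in the median and to between -2.8 kcal/mol and -0.1 kcal/mol in eight of ten: this step lies inside that span. The class's median move, -1.0 kcal/mol, is smaller than the allowance, so it is the allowance that counts; for a next step computed alike expect the barrier at ωB97M-V/def2-TZVP within 1.8 kcal/mol of its barrier at M06-2X/def2-TZVP plus the class's median: it held in eight of ten or more of these steps. With nothing added this step's barriers at M06-2X/def2-TZVP and at ωB97M-V/def2-TZVP lie 1.1 kcal/mol apart; once the median is added the distance is 0.1 kcal/mol (the sum: 84.6 kcal/mol): within the allowance. This step is one of the 95 steps counted.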